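`COc1ccccc1[CH2:5][CH2:4][S@@:3](C)=[O:6]>>COc1ccccc1[CH:5]=[CH2:4].C[S:3][OH:6]`

`C[S@:3](=[O:6])[CH2:4][CH2:5]c1ccc(Br)cc1>>C[S:3][OH:6].Brc1ccc([CH:5]=[CH2:4])cc1`

Each of the two reactions drawn here, read from left to right, is a sulfoxide syn elimination.

The change between the two structures is the aryl group on C5: the 2-methoxyphenyl member has a benzene ring with a methoxy group on the ring carbon adjacent to the one bonded to C5, and the 4-bromophenyl member has a benzene ring with a bromine atom on the ring carbon opposite that one. In each member the reactant is a sulfoxide in which S3 carries a methyl group, O6 and the methylene carbon C4, and C4 is joined to C5, another methylene carbon that holds the aryl ring and H5. The bond changes drawn are the same for both reactions: H5 leaves C5 and binds O6, so the H5-O6 bond forms and the H5-C5 bond breaks; the C4-S3 bond breaks as well, S3-O6 drops to a single bond, and C5-C4 rises to a double bond. The changed aryl group sits directly on C5, a reacting atom that loses its bond to H5, while the methoxy group and the bromine atom stand further off on the ring. Each reaction gives two products: the aryl ring bearing a vinyl group made of C5 and C4, and methanesulfenic acid, in which S3 keeps its methyl group and binds O6, and O6 carries the former H5.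

The zero of both barriers is the reactant at its lowest located minimum; one set of geometries, from B3LYP-D3(BJ)/def2-SVP, serves both kinds of energy, and the harmonic frequencies come from there too; the level B3LYP-D3(BJ)/def2-SVP and the gas phase apply to every barrier here; no lower barrier is named where the two lie within 1.0 kcal/mol; for the free energies every molecule counts as an ideal gas at 1 atm and 298.15 K.

In electronic energy the barrier is 25.2 kcal/mol for the 2-methoxyphenyl member and 23.6 kcal/mol for the 4-bromophenyl member: the two lie 1.6 kcal/mol apart, and the 4-bromophenyl member has the lower barrier.

In free energy one finds a barrier of 20.8 kcal/mol for the 2-methoxyphenyl member and of 19.2 kcal/mol for the 4-bromophenyl member; the gap is 1.6 kcal/mol, and the lower barrier is the 4-bromophenyl member's.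

Going from electronic energy to free energy, the barrier of the 2-methoxyphenyl member moves by -4.4 kcal/mol, that of the 4-bromophenyl member by -4.4 kcal/mol: taken as the 4-bromophenyl member's barrier less the 2-methoxyphenyl member's, the gap is -1.6 kcal/mol before the change and after, the same to the tenth.

Taking the counted pairs of the class together, 71 pairs of 85 reactions, the median size of a barrier's move is 4.3 kcal/mol, that of a gap's move 0.6 kcal/mol; 1.4 kcal/mol or less is the move of eight gaps in ten; 41 of the pairs have a gap that is called in electronic energy: in free energy the order is kept in 33 of these, turned round in none and too close to call in 8; the class's count takes in this pair too.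

With a further pair of the class in view, the gap in free energy is usually found within 1.4 kcal/mol of the gap in electronic energy; the barriers themselves move at least twice as far: 4.3 kcal/mol in the median against 0.6 kcal/mol; how true the harmonic treatment is lies outside these numbers.

With 0.0 kcal/mol, the move of this pair's gap lies within the allowance of 1.4 kcal/mol; the 4-bromophenyl member has the lower barrier in electronic energy and in free energy alike: the order holds.

How often such an estimate holds was counted on some computed cases of the class; for further cases it may hold less often.

On the same geometries the more reliable ωB97M-V/def2-TZVP gives electronic barriers of 36.6 kcal/mol for the 2-methoxyphenyl member and 34.5 kcal/mol for the 4-bromophenyl member.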